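The forecaster could see the two drawn structures, the list of bonds that change, and the method to be applied; it could see no energy, no distance and no bond order. The reactant is `C=N/C(N)=C\C(C)C` and the product is `[H]/[C-]=C(\N)[N+](=C)C(C)C`. In the labelled form, `C=[N:6]/C(N)=[CH:8]\[CH:1](C)C>>[H]/[C-:8]=C(\N)[N+:6](=C)[CH:1](C)C`, the isopropyl carbon C1 is attached to the olefinic carbon C8, and the imine nitrogen N6 stands two bonds further along the chain. The C1-N6 bond forms and the C1-C8 bond breaks. The reacting atoms, with the amino-bearing carbon between C8 and N6, make up a ring of four atoms at the transition state. As drawn, the product carries a formal negative charge on C8 and a formal positive charge on N6.

From these structures the forecaster reasoned that the step is a shift of an alkyl group across a three-atom frame. It reasoned that such a shift has no easy orbital route, so that the migrating carbon would be only weakly bound to both ends on the way. The forecaster thought that the secondary carbon and the amino group would ease this state somewhat, yet the barrier was still expected to be large. The forecaster argued that separating charge without a surrounding medium should be costly, so that the product should lie above the reactant. The forecaster concluded that the transition state would therefore be late. The new bond to nitrogen was expected to be fairly developed and the old bond to carbon considerably stretched. The two distances were expected to be alike, with the one to nitrogen expected to be the shorter.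

The geometry comes first. The calculation locates a saddle point with a single imaginary frequency of 458i cm-1, and it shows C1-N6 at 2.08 Å and C1-C8 at 2.43 Å at the transition state. For scale, the calculation gives a C1-C8 distance of 1.50 Å at the reactant end of the path and a C1-N6 distance of 1.51 Å at the product end of the path. A word on terms is needed for the electronic description: by bond order is meant the Wiberg bond order in the IAO basis, by charge the IAO charge, at B3LYP-D3(BJ)/def2-SVP. The calculation gives C1-N6 with a bond order of 0.39 at the transition state and C1-C8 with a bond order of 0.36. On the extent of change, the two forming and breaking bonds have made 53% of their change in bond order on average. The carbon that is left behind carries a charge of -0.18 e on C8 at the reactant end of the path and a charge of -0.44 e on C8 at the transition state.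

The energies need a convention: unless something else is named, an energy here is an electronic energy at ωB97M-V/def2-TZVP on geometries from B3LYP-D3(BJ)/def2-SVP in the gas phase, and a barrier is counted from the minimum at the reactant end of the path. For the two ends of the path the calculation gives a reaction energy of 68.2 kcal/mol in electronic energy between the minima at the two ends of the path at ωB97M-V/def2-TZVP//B3LYP-D3(BJ)/def2-SVP in the gas phase. For the climb to the saddle point it gives a 107.1 kcal/mol barrier in electronic energy above the minimum at the reactant end of the path at ωB97M-V/def2-TZVP//B3LYP-D3(BJ)/def2-SVP in the gas phase.

The items of the forecast can now be taken one by one. On the bond to nitrogen: the blind forecast of 2.05 Å for C1-N6 at the transition state came out 0.03 Å too short, which counts as a hit. On the bond to carbon: the forecast of 2.15 Å for C1-C8 came out 0.28 Å too short. On the place of the saddle point along the path: the blind forecast that the transition state would be late does not hold: this is a central transition state. On the barrier: the blind forecast of 55.0 kcal/mol for the barrier in electronic energy above the minimum at the reactant end of the path at ωB97M-V/def2-TZVP//B3LYP-D3(BJ)/def2-SVP in the gas phase came out 52.1 kcal/mol too low.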